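Notes to self, the 4-pyridyl member and then the cyano member: `CC[S+:7]([CH2:4][CH3:3])[CH-:5]c1ccncc1>>[CH2:3]=[CH2:4].CC[S:7][CH2:5]c1ccncc1` and `CC[S+:7]([CH2:4][CH3:3])[CH-:5]C#N>>[CH2:3]=[CH2:4].CC[S:7][CH2:5]C#N`.

One class holds both reactions shown: taken from left to right as drawn, either one is an alpha',beta elimination of a free sulfonium ylide over five centres, the ylide carbon taking the beta hydrogen, giving an alkene and a sulfide.

Same in both members: the left-hand side is a single molecule, a sulfonium ylide in which S7 carries two ethyl groups and C5, with the formal positive charge on S7 and the formal negative charge on C5. The ethyl group that reacts is C4 and C3, with H3 on C3. The right-hand side is two molecules: ethene, made of C3 and C4, and a neutral sulfide. The bond changes are common to both members. H3-C5 forms, a new bond, and H3 ends up on C5. H3-C3 breaks. C4-S7 breaks. C3-C4 rises to a double bond. On the right-hand side S7 and C5 have no formal charge. The one group changed is the group on C5: a 4-pyridyl ring in the 4-pyridyl member, a cyano group in the cyano member. On both sides it is bonded directly to C5, an atom whose bonds change, and it is one atom away from S7. The left-hand side has it on the ylide carbon, the right-hand side on the methylene carbon between S7 and the group.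

A reaction energy is, for both members, the difference between the separate, relaxed molecules of the two sides, left-hand side subtracted from right-hand side; the structures of reactants and products were optimised once, at B3LYP-D3(BJ)/def2-SVP, and their harmonic frequencies come from that level too; a difference of 1.0 kcal/mol or less is too close to call; above that, the lower reaction energy is the more negative or less positive one; the level B3LYP-D3(BJ)/def2-SVP and the gas phase are common to the four reaction energies; in the free energies the temperature is 298.15 K and each molecule is an ideal gas at 1 atm; where one molecule becomes two, vibration is traded for the free motion of a further molecule, and the entropy so gained puts the reaction energy in free energy below the electronic one.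

Taken in electronic energy, the reaction energy is -16.6 kcal/mol in the 4-pyridyl member's case and -8.7 kcal/mol in the cyano member's, so that the 4-pyridyl member lies 7.9 kcal/mol lower.

The 4-pyridyl member's reaction energy in free energy amounts to -28.6 kcal/mol, the cyano member's to -21.3 kcal/mol: a difference of 7.3 kcal/mol, and the 4-pyridyl member lies lower.

The difference, the cyano member's reaction energy less the 4-pyridyl member's, is itself a reaction energy: that of a formal exchange, the cyano member's reaction run forwards and the 4-pyridyl member's run backwards.

Between electronic energy and free energy the shifts in reaction energy are -12.0 kcal/mol for the 4-pyridyl member, -12.6 kcal/mol for the cyano member; the difference was +7.9 kcal/mol and becomes +7.3 kcal/mol: a change of 0.6 kcal/mol.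

From 38 reactions of this class 45 pairs were formed and counted: signs aside, the median is 13.4 kcal/mol for a reaction energy's shift and 0.4 kcal/mol for a difference's change, and 0.9 kcal/mol bounds the change in eight pairs out of ten; 33 pairs can be ranked in electronic energy, and in free energy the ranking is unchanged in 31, reversed in none and lost, as too close, in 2; this pair is one of the pairs counted for the class.

On a further pair from this class, the difference in electronic energy is kept as the estimate in free energy, with 0.9 kcal/mol either way covering eight cases out of ten; in 31 of the 33 ranked pairs the lower member stays the same; a difference changes by 0.4 kcal/mol in the median, a reaction energy on its own shifts by 13.4 kcal/mol: at least twice as much; agreement between the two settings is counted; the accuracy of the harmonic treatment is a separate matter.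

This pair's own difference changes by 0.6 kcal/mol between the two settings, within the rule's 0.9 kcal/mol; in electronic energy as in free energy, the lower reaction energy belongs to the 4-pyridyl member.

How often such an estimate holds was counted on some computed cases of the class; for further cases it may hold less often.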